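In `[CH:2]#[N+:3][NH-:5].c1csc([C:7]#[CH:8])c1>>c1csc(-[c:7]2[cH:2][n:3][nH:5][cH:8]2)c1`, the groups on the reacting atoms can be read off directly. C7 carries the thiophene ring, joined through the ring carbon next to sulfur, and the terminal carbon C8 of the same triple bond carries one hydrogen. On the other reactant, C2 carries one hydrogen and is triple-bonded to N3. N3 bears a formal positive charge and is singly bonded to N5, which bears a formal negative charge and one hydrogen. The chain C2, N3, N5 has no other group on it.

Which atoms join? The product settles that. In it C2 is bonded to C7 and N5 is bonded to C8, so two bonds form in this step. Each end of the chain takes one carbon of the triple bond: the thiophene-bearing C7 goes to C2, and the terminal C8 goes to N5.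

What ring results? In the product C2, N3, N5, C8 and C7 make up a five-membered ring. The hydrogens stay on C2, N5 and C8, and N3 carries none. The thiophene ring stays on C7, which is now a ring atom flanked by C2 and C8. The formal charges of the chain are gone from the product as drawn.

What becomes of the triple bonds? C2-N3 and C7-C8 are drawn as triple bonds in the reactants and as ring bonds in the product. No bond of the thiophene ring is among those that change.

What shape does the saddle point have? At the saddle point the reacting atoms form a ring of five atoms: C2, N3, N5, C8 and C7.

How high does this saddle point stand?

Each number in a solvent rests on single points at the gas-phase geometries, in electronic energy at B3LYP-D3(BJ)/def2-SVP, and is set against the gas phase; the barrier is counted from the complex of the two partners; up to 0.5 kcal/mol counts as about the same. For this step the calculation finds a barrier of 11.6 kcal/mol in the gas phase.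

In the conductor-like model acetonitrile raises the barrier by 0.2 kcal/mol and toluene raises it by 0.1 kcal/mol: both count as about the same as in the gas phase. In SMD acetonitrile lowers the barrier by 0.6 kcal/mol and toluene lowers it by 0.3 kcal/mol: the second counts as about the same as in the gas phase. For acetonitrile SMD leaves the barrier 0.8 kcal/mol below the conductor-like model's, the larger of the two gaps between the models.

The charges are IAO charges. The labelled atoms are C2, N3 and N5 of the chain and the triple bond's carbons C7 and C8; C2-C7 and N5-C8 form at them, N3-N5 remains as a ring bond, and C2-N3 and C7-C8 remain as ring bonds of reduced order. Signs aside, the labelled atoms bear 0.20 e less charge at the transition state than at the reactant end of the path. In every 100 steps computed alike whose labelled atoms bear over 0.10 e less charge, signs aside, at the transition state, acetonitrile in the conductor-like model lowers the barrier in 31, raises it in 33 and leaves it about the same in 36: this step belongs to the 36 with about the same barrier; in SMD acetonitrile lowers this step's barrier.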